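Notes on this step, for later. Start with the drawing: `CCC(=O)[C:6]1=[C:7](C)[CH2:4][O:2][C:1](=O)[CH2:8]1>>CCC(=O)[C:6]([C:7](C)=[CH2:4])=[CH2:8].O=[C:1]=[O:2]`. The reactant is a six-membered cyclic ester. C6 carries the propanoyl group, C7 carries a methyl group, and those two atoms share the ring double bond. C4 is a methylene between C7 and the ring oxygen O2. C1 is the ester carbon: its carbonyl oxygen stands outside the ring, and it is bonded to O2 and to the other ring methylene, C8. C8 is bonded to C6. So the ketone sits on one alkene carbon, right next to C8, and the methyl sits on the other, right next to C4.

The step drawn here, read from left to right, is a retro-hetero-Diels-Alder loss of carbon dioxide from a 3,6-dihydro-2-pyranone to a diene.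

Now the list of what has to change, read off the two sides. C8-C1 breaks and C4-O2 breaks. C8-C6 rises to a double bond, and so does C7-C4. O2-C1 rises to a double bond, and the fragment holding C1 and O2 leaves as carbon dioxide. C6-C7 drops to a single bond. The open fragment is a diene with C4 and C8 as its two methylene ends. The propanoyl group stays on C6 and the methyl stays on C7, both as drawn on the left.

What should happen, going by the structures alone? The forecaster reasoned that the step was the reverse of a six-electron cycloaddition. It expected a single pericyclic transition state and no intermediate. The forecaster thought that the two breaking bonds were unequal. C4-O2 should stretch ahead of C8-C1, since the ester oxygen would be gaining carbonyl character toward C1 as carbon dioxide took shape. The forecaster judged C8-C1 to be the stronger bond. The forecaster reasoned that the release of carbon dioxide would bring the products close to the reactant in electronic energy, and that the saddle point should therefore sit near the middle of the path. On the height, the forecaster expected the acyl group on C6 and the methyl on C7 to stabilise the emerging diene and ease the climb. It guessed a single figure for the barrier.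

Three things to settle along the path: where the transition state lies, how high the barrier is, and how the two breaking bonds relate to each other. Conventions go down here so that I have them in one place. Unless something else is named, an energy here is an electronic energy at B3LYP-D3(BJ)/def2-SVP in the gas phase, and a barrier is counted from the minimum at the reactant end of the path. Also, the charges are IAO charges and the bond orders are of Wiberg's kind, in the IAO basis.

Where does the transition state lie? The transition state comes at 52% of the stretch of the path in which the bonds change. The blind forecast that the transition state would be central holds: judged by how far the bond changes have come, the transition state is central.

At the saddle point the thing to look at is the pair of breaking bonds, C8-C1 and C4-O2, both in length and in bond order. At 52% of the stretch of the path in which the bonds change the electronic energy at B3LYP-D3(BJ)/def2-SVP in the gas phase is 42.6 kcal/mol above the minimum at the reactant end of the path, with C8-C1 at 1.74 Å (bond order 0.64), C4-O2 at 2.20 Å (0.28). At the transition state, C8-C1 is less advanced than C4-O2.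

How high is that point? The climb to it comes out as a 42.6 kcal/mol barrier in electronic energy above the minimum at the reactant end of the path at B3LYP-D3(BJ)/def2-SVP in the gas phase. Right beside that comes a 47.2 kcal/mol barrier in electronic energy above the minimum at the reactant end of the path at ωB97M-V/def2-TZVP//B3LYP-D3(BJ)/def2-SVP in the gas phase. For the height itself, the blind forecast of 38.0 kcal/mol for the barrier in electronic energy above the minimum at the reactant end of the path at B3LYP-D3(BJ)/def2-SVP in the gas phase came out 4.6 kcal/mol too low.

Do the bonds change together or one after the other? C4-O2 reaches half of its change at 40% of the stretch of the path in which the bonds change, and C8-C1 reaches half of its change at 62% of that stretch. The blind forecast that C4-O2 would change before C8-C1 along the path holds: along the path C4-O2 changes before C8-C1. As for the overall shape, the forecast that the path would run in one stage holds: along the path the bonds change in one stage.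

One more place to check on the way to the far side of the stretch: what remains of C8-C1 and C4-O2 once the carbon dioxide fragment is nearly clear of the diene carbons? At 97% of the stretch of the path in which the bonds change the electronic energy at B3LYP-D3(BJ)/def2-SVP in the gas phase is 21.3 kcal/mol above the minimum at the reactant end of the path, with C8-C1 at 2.32 Å (bond order 0.10), C4-O2 at 2.51 Å (0.02). The point at 97% of that stretch is not the path's end: its energy stands 20.2 kcal/mol above the minimum at the product end of the path. The calculation gives a reaction energy of 1.1 kcal/mol in electronic energy between the minima at the two ends of the path at B3LYP-D3(BJ)/def2-SVP in the gas phase.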